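Which groups sit on or next to the reacting atoms? The step is drawn as `C1CC(C[S@H+:2][SiH2-:9])C1>>C1CC(C[S:2][SiH3:9])C1`. Sulfur S2 carries a cyclobutylmethyl group, joined through its methylene carbon, as well as H2, and silicon Si9 carries two hydrogens.

The step drawn here, read from left to right, is a shift of a hydrogen from sulfur to silicon in the Lewis adduct of a silylene with a single thiol molecule, the second half of the insertion into the S-H bond, computed in the gas phase.

What is each molecule? The left side, `[SiH2-:9][SH+:2]CC1CCC1`, is the adduct, drawn with a positive formal charge on S2 and a negative formal charge on Si9, and neutral overall. S2 is drawn there with a defined configuration. The right side, `[SiH3:9][S:2]CC1CCC1`, is a silyl sulfide with no formal charge on any atom and no configuration marked at S2.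

Which bonds differ between the two sides? Si9-H2 is the new bond on the product side, and S2-H2 is gone.

How does the bond count stand at each reacting atom? S2 has three bonds on the left and two on the right. Si9 has three bonds on the left and four on the right, and H2 is now one of its three hydrogens.

A single level serves throughout, B3LYP-D3(BJ)/def2-SVP in the gas phase, for geometries and harmonic frequencies too; both reaction energies are differences between the reactant and the product, each at its lowest located minimum, product side less reactant side; throughout this class one molecule becomes another; each species counts as an ideal gas at 1 atm, 298.15 K; what is called the entropy term is minus the temperature times the change of entropy: plus where entropy is lost, minus where it is gained. The electronic reaction energy of this step, -42.4 kcal/mol, becomes -41.6 kcal/mol in free energy: the correction amounts to +0.8 kcal/mol. The entropy term alone comes to +0.4 kcal/mol: as many molecules leave as entered, and what changes is mostly vibration; the rest of the correction, +0.4 kcal/mol, is zero-point energy and thermal enthalpy. Leaving the class aside and counting all 17,607 computed steps in which one molecule becomes another, none larger than 26 non-hydrogen atoms, the corrections have +0.1 kcal/mol as their median, and four in five of them lie from -1.6 kcal/mol to +3.1 kcal/mol; for a step whose class is not counted, that gives the rule by the count of molecules: the electronic reaction energy as it stands, margin 3.0 kcal/mol. Narrowed to this class (141 counted steps) the median correction is +1.3 kcal/mol and four in five fall between +0.5 kcal/mol and +2.2 kcal/mol; this step's own correction lies inside that range. Knowing the class sharpens the estimate: add 1.3 kcal/mol to the electronic reaction energy of a further step to reach the one in free energy, margin 0.9 kcal/mol, and at least four in five of the counted corrections lie that near the median; the margins told here describe the correction's spread, not the reaction energy's accuracy; a class whose margin is over half of its median (0.9 kcal/mol on 1.3 kcal/mol) settles the correction's sign in four cases of five and leaves its size between +0.5 kcal/mol and +2.2 kcal/mol: the sign carries over, the amount does not. This step by the count of molecules: -42.4 kcal/mol unchanged, against -41.6 kcal/mol from the calculation, a gap of 0.8 kcal/mol, inside the count's margin of 3.0 kcal/mol. With the class's median instead, -42.4 kcal/mol plus 1.3 kcal/mol makes -41.1 kcal/mol, 0.5 kcal/mol away from the computed -41.6 kcal/mol, inside the class's margin of 0.9 kcal/mol; of the two the class's rule lands nearer.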